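Which bonds change in `COC(=O)CN1[CH2:8][CH:4]=[CH:5][CH2:6]1>>COC(=O)Cn1[cH:8][cH:4][cH:5][cH:6]1.[H][H]`, and what reaction energy does this step carry? The left side is one molecule, `COC(=O)CN1[CH2:8][CH:4]=[CH:5][CH2:6]1`, whose ring is built from four carbons and one nitrogen. The reacting carbons C8 and C6 are the two methylene groups of that ring, and both stand next to the ring nitrogen, which bears a methylene group linked to a methyl ester. C8 bears H8 and C6 bears H6, and each of these carbons also bears a second, unnamed hydrogen. C4 and C5 lie between them and share the ring's double bond. As drawn, from left to right, this step is a loss of dihydrogen from a five-membered ring (a 1,4-elimination across the ring). The right side has two molecules: `COC(=O)Cn1[cH:8][cH:4][cH:5][cH:6]1`, a pyrrole with the ester side chain on its nitrogen, and dihydrogen, `[H][H]`. On the product side, H8-H6 is the new bond, and it joins two hydrogens that came from opposite ends of the ring nitrogen's carbon neighbours. C8-H8 and C6-H6 are gone. In the pyrrole, C8 and C6 each bear one hydrogen. C8-C4 and C5-C6, single bonds on the left, rise to double bonds in the drawn form of the pyrrole, and C4-C5 drops to a single bond. A single level serves throughout, B3LYP-D3(BJ)/def2-SVP in the gas phase, for geometries and harmonic frequencies too; both reaction energies are differences between the separate, relaxed molecules of the two sides, product side less reactant side; in this class one molecule becomes two. For this step the calculation gives a reaction energy of 5.2 kcal/mol in electronic energy and of -2.8 kcal/mol with zero-point energy: its correction is -8.0 kcal/mol. The correction is a change in zero-point energy, the energy that every vibration keeps even at absolute zero: two molecules made from one have fewer vibrations together than the one had. Over 8,144 computed steps of every class in which one molecule becomes two (up to 24 non-hydrogen atoms), the middle one of the corrections is -3.8 kcal/mol; four in five stay between -5.0 kcal/mol and -2.4 kcal/mol; without a class to go by, the estimate is the electronic reaction energy less 3.8 kcal/mol, give or take 1.4 kcal/mol. Within the class, over 210 counted steps, the correction has its median at -7.7 kcal/mol; -8.9 kcal/mol to -7.6 kcal/mol holds four of five; this step's own correction lies inside that range. On a further step of the class the estimate of the reaction energy with zero-point energy is its electronic reaction energy less 7.7 kcal/mol, give or take 1.2 kcal/mol, that range's farthest reach from its median; both margins are on the correction between the two kinds of energy, neither on the level's own error. This step by the coarser rule: 1.4 kcal/mol, against -2.8 kcal/mol from the calculation, a gap of 4.2 kcal/mol, outside that rule's margin of 1.4 kcal/mol. The class's rule yields 5.2 kcal/mol less 7.7 kcal/mol, that is -2.5 kcal/mol, and leaves 0.3 kcal/mol to the computed -2.8 kcal/mol: inside the class's margin of 1.2 kcal/mol; on this step the class's rule is the closer of the two.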